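Let us put on the board what the forecaster could see, and what it could not. It could see the reactant `[H]/N=[C:4](\[CH2:7][CH2:1][NH2:3])C(=C)C`, the two products `C=C` and `[H]/N=C(\N)C(=C)C`, and the list of bonds that change. It could see no energy, no distance and no bond order from any calculation.

We read the drawing ourselves. The imine carbon C4 carries the isopropenyl group and the chain that runs through C7 and C1 to the amine nitrogen N3. In this step C4-N3 forms, C7-C4 breaks and C1-N3 breaks. The two chain carbons leave as ethylene, and the nitrogen stays on C4. The reacting atoms C4, C7, C1 and N3 form a ring of four atoms at the transition state.

Now the forecast. The forecaster reasoned that a cyclic array of four atoms has no favourable orbital topology, so that the cost should be high. It thought that the lone pair on N3 could lean onto C4, which it judged electrophilic, and that this would take something off the price. It also expected the isopropenyl group to lend some conjugative help to the developing amidine. For the geometry, the forecaster expected C1-N3 to be stretched well past its equilibrium length. It expected C7-C4 to be stretched somewhat further still, since it assumed that the carbon-carbon cleavage would trail the transfer of nitrogen; that inference is mistaken, as a cleavage that trails would leave its bond less stretched, not more. The forecaster judged the exchange of bonds to be roughly balanced, so the transition state should sit in the middle of the path.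

We turn to the optimised saddle point, bond by bond. The carbon-carbon bond to the imine carbon starts from a C7-C4 distance of 1.53 Å at the reactant end of the path, and the calculation finds a C7-C4 distance of 2.23 Å at the transition state. On this distance, the forecast of 2.10 Å for C7-C4 came out 0.13 Å too short, which counts as a hit. The bond between the amine nitrogen and its chain carbon starts from a C1-N3 distance of 1.46 Å at the reactant end of the path, and the saddle point has a C1-N3 distance of 1.72 Å at the transition state. The forecast of 2.00 Å for C1-N3 came out 0.28 Å too long. The new bond to nitrogen shows a C4-N3 distance of 1.55 Å, on its way to a C4-N3 distance of 1.38 Å at the product end of the path.

How far has each bond come? A word on definitions before we answer: bond orders are Wiberg bond orders in the IAO basis and charges are IAO charges, at B3LYP-D3(BJ)/def2-SVP. For the two bonds at C4, C4-N3 has covered 71% of the way to its product bond order at the transition state, and C7-C4 has covered 69% of the way to its product bond order. For the third bond, C1-N3 has covered 37% of the way to its product bond order. The guess that the carbon-carbon cleavage would trail the transfer of nitrogen did not hold: by this measure C7-C4 is about level with C4-N3 and well ahead of C1-N3. Over the whole set, the three forming and breaking bonds have made 59% of their change in bond order on average. As to where on the path the saddle point lies, the blind forecast that the transition state would be central holds: this is a central transition state.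

What remains is the height of the climb. We fix the convention once: what follows is electronic energy at ωB97M-V/def2-TZVP on geometries from B3LYP-D3(BJ)/def2-SVP in the gas phase wherever nothing else is named, with each barrier counted from the minimum at the reactant end of the path. For this fragmentation through the ring of four atoms we obtain a 75.7 kcal/mol barrier in electronic energy above the minimum at the reactant end of the path at ωB97M-V/def2-TZVP//B3LYP-D3(BJ)/def2-SVP in the gas phase. Set against that number, the blind forecast of 65.0 kcal/mol for the barrier in electronic energy above the minimum at the reactant end of the path at ωB97M-V/def2-TZVP//B3LYP-D3(BJ)/def2-SVP in the gas phase came out 10.7 kcal/mol too low.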